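Two bonds have to change in `C/[C:1]([CH3:5])=[CH:3]/[CH-:7][N+:8]#[C:10]C1OCCO1>>C[C:1](=[CH2:5])/[CH:3]=[CH:7]\[N:8]=[CH:10]\C1OCCO1`: H5-C5 breaks and H5-C10 forms. So hydrogen H5 leaves the methyl carbon C5 and ends up on C10, the carbon bonded to N8. The other substituent on that carbon is a five-membered ring with two oxygen atoms. The hydrogen does not move alone in the drawing. C5-C1 rises to a double bond, C1-C3 drops to a single bond, C3-C7 rises to a double bond, and N8-C10 drops from a triple to a double bond. The formal charges on C7 and N8 are gone in the product.

The step drawn here, read from left to right, is a [1,6] shift of hydrogen from a methyl group, cis to the dipole on the far carbon of the vinyl group, to the nitrile carbon of a C-vinyl nitrile ylide, giving a 2-azatriene.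

Now let us ask what we mean when we talk about the barrier of this shift. How high is the saddle point? What happens to that figure as we go from bare electronic energy to zero-point energy, to enthalpy, to free energy? Does the treatment of low modes move it? Does the standard state? And where does the step end?

We need a convention before we write a number on the board. The setting, unless another is named: electronic energy, ωB97M-V/def2-TZVP//B3LYP-D3(BJ)/def2-SVP, the gas phase, with a barrier measured from the reactant at its lowest located minimum.

We start with the bare quantity: this shift faces a 16.6 kcal/mol barrier at ωB97M-V/def2-TZVP//B3LYP-D3(BJ)/def2-SVP in the gas phase, in electronic energy, above the reactant at its lowest located minimum. Now we bring in zero-point energy, and the same saddle point stands at a 14.4 kcal/mol barrier at ωB97M-V/def2-TZVP//B3LYP-D3(BJ)/def2-SVP in the gas phase, in electronic energy with zero-point energy, above the reactant at its lowest located minimum. Enthalpy is the next kind on our board, and here we write a 13.4 kcal/mol barrier at ωB97M-V/def2-TZVP//B3LYP-D3(BJ)/def2-SVP in the gas phase, in enthalpy, above the reactant at its lowest located minimum. Free energy comes next, with every mode harmonic, and the shift faces a 16.7 kcal/mol barrier at ωB97M-V/def2-TZVP//B3LYP-D3(BJ)/def2-SVP in the gas phase, in free energy (harmonic, 1 atm), above the reactant at its lowest located minimum. The low modes then get their own treatment, and the calculation places the saddle point at a 15.9 kcal/mol barrier at ωB97M-V/def2-TZVP//B3LYP-D3(BJ)/def2-SVP in the gas phase, in free energy (low modes after Grimme, 1 atm), above the reactant at its lowest located minimum.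

The standard state of a free energy for a dissolved species is the reference concentration at which that free energy is quoted. Under the other reference, the harmonic treatment comes to a 16.7 kcal/mol barrier at ωB97M-V/def2-TZVP//B3LYP-D3(BJ)/def2-SVP in the gas phase, in free energy (harmonic, 1 M), above the reactant at its lowest located minimum. The low-mode treatment under that reference comes to a 15.9 kcal/mol barrier at ωB97M-V/def2-TZVP//B3LYP-D3(BJ)/def2-SVP in the gas phase, in free energy (low modes after Grimme, 1 M), above the reactant at its lowest located minimum.

Now we turn to where the step leads: the hydrogen sits on C10, and the product is `C=C(C)/C=C\N=C\C1OCCO1`. The step has a -21.7 kcal/mol reaction energy at ωB97M-V/def2-TZVP//B3LYP-D3(BJ)/def2-SVP in the gas phase, in electronic energy, between the minima at the two ends of the path. We also record a -16.4 kcal/mol reaction energy at B3LYP-D3(BJ)/def2-SVP in the gas phase, in electronic energy, between the minima at the two ends of the path.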